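I read the drawing. `C=C[N:1]=[N+:7]=[N-:6]` is the azide, with a vinyl group on N1, then N7, and a bare terminal nitrogen, N6, at the other end. `C[C:3](C(=O)C(F)(F)F)=[CH2:4]` is the alkene: C3 bears a methyl group and a trifluoroacetyl group, and C4 is a methylene end with no substituent.

Each end of the azide can reach each end of the alkene. I see two ways to pair them. One is `C=C[N:1]=[N+:7]=[N-:6].C[C:3](C(=O)C(F)(F)F)=[CH2:4]>>C=C[N:1]1[N:7]=[N:6][C@:3](C)(C(=O)C(F)(F)F)[CH2:4]1`: N1-C4 and N6-C3 form. The other is `C=C[N:1]=[N+:7]=[N-:6].C[C:3](C(=O)C(F)(F)F)=[CH2:4]>>C=C[N:1]1[N:7]=[N:6][CH2:4][C@:3]1(C)C(=O)C(F)(F)F`: N1-C3 and N6-C4 form. The pairing that joins N6 to C3 is the substituted carbon at terminal nitrogen path. The pairing that joins N1 to C3 is the substituted carbon at substituted nitrogen path. Each closes a ring of five atoms. On both paths the carbon-carbon double bond drops to a single bond, and so does N1-N7.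

What should happen at this fork? The forecaster reasoned that the trifluoroacetyl group would pull electron density out of the double bond. It reasoned that the filled orbital of the azide would meet the empty orbital of the alkene, and that this interaction would be the controlling one. It expected the larger lobe of that empty orbital on C4. It expected N1 to be the better donor end of the azide. Matching the best ends would pair N1 with C4 and leave N6 to close onto C3. The forecaster argued that a bond from C3 to N1 would also press two substituted centres against each other. The forecaster expected that the substituted carbon at terminal nitrogen path would have the lower barrier. It thought that the azide ends were not hugely different, and it guessed a figure for the gap from that.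

The setting, unless another is named: electronic energy, ωB97M-V/def2-TZVP//B3LYP-D3(BJ)/def2-SVP, the gas phase, with a barrier measured from the separated molecules. For the order of the two barriers, the blind forecast that the substituted carbon at terminal nitrogen path would have the lower barrier holds: the barrier in electronic energy above the separated molecules at ωB97M-V/def2-TZVP//B3LYP-D3(BJ)/def2-SVP in the gas phase on the substituted carbon at substituted nitrogen path, 18.0 kcal/mol, is higher than that on the substituted carbon at terminal nitrogen path, 16.7 kcal/mol. The blind forecast of 2.5 kcal/mol for the gap by which the substituted carbon at terminal nitrogen path would lie below the other, both barriers taken in electronic energy above the separated molecules at ωB97M-V/def2-TZVP//B3LYP-D3(BJ)/def2-SVP in the gas phase, came out 1.2 kcal/mol too large, which counts as a hit.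

Now I walk each path to its transition state. Both have the reacting atoms in a ring of five, and both are s-trans at the carbonyl group on C3. By bond order is meant the Wiberg bond order in the IAO basis, at B3LYP-D3(BJ)/def2-SVP.

I take N1 onto C4 and N6 onto C3. N1-C4 has covered 41% of the way to its product bond order at the transition state of the substituted carbon at terminal nitrogen path, and N6-C3 has covered 29% of the way to its product bond order. The two forming bonds have made 35% of their change in bond order on average.

Now the other pairing, N1 onto C3 and N6 onto C4. N1-C3 has covered 29% of the way to its product bond order at the transition state of the substituted carbon at substituted nitrogen path, and N6-C4 has covered 46% of the way to its product bond order. The two forming bonds have made 38% of their change in bond order on average.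

I commit to the comparison of the two paths. The substituted carbon at terminal nitrogen path is favoured over the substituted carbon at substituted nitrogen path, of the paths computed, and the barrier in electronic energy above the separated molecules at ωB97M-V/def2-TZVP//B3LYP-D3(BJ)/def2-SVP in the gas phase of the substituted carbon at terminal nitrogen path lies 1.3 kcal/mol below that of the substituted carbon at substituted nitrogen path.

What separates the two transition states? I start with how far each has come. The mean share of their change in bond order that the two forming bonds have made at the transition state of the substituted carbon at substituted nitrogen path, 38%, and that at the transition state of the substituted carbon at terminal nitrogen path, 35%, are about the same. The transition state is early in both paths. Next question: how evenly do the two new bonds grow on each path? The synchronicity at the transition state of the substituted carbon at terminal nitrogen path, 0.83, is larger than that at the transition state of the substituted carbon at substituted nitrogen path, 0.77.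

The products come next. The reaction energy in electronic energy between the separate, relaxed molecules of the two sides at ωB97M-V/def2-TZVP//B3LYP-D3(BJ)/def2-SVP in the gas phase on the substituted carbon at substituted nitrogen path, -27.7 kcal/mol, and that on the substituted carbon at terminal nitrogen path, -28.7 kcal/mol, are about the same.

One more look at the two barriers. The barrier in electronic energy above the separated molecules at B3LYP-D3(BJ)/def2-SVP in the gas phase on the substituted carbon at substituted nitrogen path, 10.8 kcal/mol, and that on the substituted carbon at terminal nitrogen path, 10.3 kcal/mol, are about the same.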